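`COC(=O)O[C:3]1=[CH:6][C@@H:9](C)[N:2]=[N:4][CH2:5]1`

Both reactions start from a ring of six atoms, C3, C6, C9, N2, N4 and C5 in that order, with a double bond between C3 and C6, a double bond between N2 and N4, and a methyl group on C9. In both, C9-N2 and C5-N4 break and the two nitrogen atoms leave as dinitrogen. The carbon skeleton opens to a chain: C6-C3 drops to a single bond, while C9-C6 and C3-C5 each rise to a double bond; in the departing dinitrogen, N2-N4 rises to a triple bond. The one difference is the group on C3: methoxycarbonyloxy, joined through oxygen, in `COC(=O)O[C:3]1=[CH:6][C@@H:9](C)[N:2]=[N:4][CH2:5]1`, and dimethoxymethyl, joined through carbon, in `COC(OC)[C:3]1=[CH:6][C@@H:9](C)[N:2]=[N:4][CH2:5]1`. This group sits on an atom of the reacting framework: C3 keeps all its neighbours, yet its bonds to C5 and C6 both change order. C5, the carbon of the breaking C5-N4 bond, is its direct neighbour; C9, the carbon of the breaking C9-N2 bond, is two ring bonds away. Three questions stand open. How high is the barrier with each group? Does the exchange on C3 show up at C5-N4, the bond nearest to it, or at C9-N2 as well? And where does each reaction end? Barriers are counted from the reactant at its lowest located minimum; unless something else is named they are given in electronic energy, in the gas phase, at ωB97M-V/def2-TZVP//B3LYP-D3(BJ)/def2-SVP. In the calculation, going from the dimethoxymethyl member to the methoxycarbonyloxy member lowers the barrier in electronic energy above the reactant at its lowest located minimum at ωB97M-V/def2-TZVP//B3LYP-D3(BJ)/def2-SVP in the gas phase by 1.1 kcal/mol, from 18.2 kcal/mol to 17.1 kcal/mol. By bond order is meant the Wiberg bond order in the IAO basis, by charge the IAO charge, at B3LYP-D3(BJ)/def2-SVP. The group is attached next to C5, and C5-N4 is the bond to ask about next. C5-N4 at the transition state of the methoxycarbonyloxy member, 1.88 Å, is longer than that bond at the transition state of the dimethoxymethyl member, 1.84 Å. What charge does the carbon of this bond carry? The optimised saddle points have C5 with a charge of -0.24 e at the transition state of the methoxycarbonyloxy member and C5 with a charge of -0.22 e at the transition state of the dimethoxymethyl member. The other breaking bond is C9-N2. In the computed structures the methoxycarbonyloxy member has a C9-N2 distance of 1.83 Å at the transition state of the methoxycarbonyloxy member, and the dimethoxymethyl member has a C9-N2 distance of 1.86 Å at the transition state of the dimethoxymethyl member. How evenly do the two bonds go within each member? C9-N2 at the transition state of the dimethoxymethyl member, 1.86 Å, and C5-N4, 1.84 Å, are about the same, and at the transition state of the dimethoxymethyl member, C9-N2 and C5-N4 are about equally far along. C5-N4 at the transition state of the methoxycarbonyloxy member, 1.88 Å, is longer than C9-N2, 1.83 Å, and C5-N4 and C9-N2 are about equally far along at the transition state of the methoxycarbonyloxy member. For the position along the path, the transition state is central in both members. The remaining reacting atoms C9, N4 and N2 carry charges too: the two members are about the same in the charge on C9, the charge on N4 and the charge on N2, all at the transition state. The step ends at the open chain and dinitrogen, and for these separate products the reaction energy in electronic energy between the separate, relaxed molecules of the two sides at ωB97M-V/def2-TZVP//B3LYP-D3(BJ)/def2-SVP in the gas phase for the methoxycarbonyloxy member, -34.5 kcal/mol, is lower than that for the dimethoxymethyl member, -33.1 kcal/mol. One further pair of barriers remains: the barrier in electronic energy above the reactant at its lowest located minimum at B3LYP-D3(BJ)/def2-SVP in the gas phase for the dimethoxymethyl member, 13.7 kcal/mol, and that for the methoxycarbonyloxy member, 13.3 kcal/mol, are about the same.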